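Look at the groups around the reacting atoms in `c1cc2nc(SCC(=O)N(c3c([N+]([O-])=O)cc(c[c:9]3)C)C[CH:4]=[CH2:3])n(-c3c(cc(cc3C)C)C)c2nc1>>n1cccc2c1n(c(SCC(=O)N1c3c(cc(C)c[c:9]3[C@@H:4]([CH2:3])C1)[N+]([O-])=O)n2)-c1c(C)cc(C)cc1C`. C9 is the radical carbon of the aryl ring, next to the ring carbon that carries the amide nitrogen. The nitro group sits on the other side of that ring carbon. The same nitrogen carries the allyl group, whose internal carbon C4 is double-bonded to the terminal carbon C3. C4-C9 forms, and C3-C4 becomes single, so the radical sits on C3 in the product. Read left to right, the step is a five-membered ring closure by an aryl radical onto an allyl group.

The forecaster judged the aryl radical at C9 to be highly reactive and expected a low barrier. It reasoned that the short tether and the demands of the amide would put that barrier slightly above an intermolecular addition. The forecaster expected a strongly exothermic step with an early transition state and a long C4-C9 bond. It reasoned that the tether would pull that distance a little shorter than an intermolecular case.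

Now the saddle point itself. The computed structure has C4-C9 of length 2.33 Å at the saddle, beside C3-C4 at 1.34 Å at the saddle point. The guess of 2.29 Å for C4-C9 came out 0.04 Å too short. For comparison, C3-C4 comes out with C3-C4 of length 1.32 Å at the path's reactant end and a C3-C4 distance of 1.48 Å in the path's last minimum. The new bond in the ring shows C4-C9 at 1.52 Å at the product end.

Next, the energies. Here barriers count from the path's first minimum, as gas-phase electronic energy. Energies and coordinates are those of OrbMol v2, a neural network potential. The step needs a barrier of 2.0 kcal/mol. The blind guess of 6.5 kcal/mol for the barrier turned out 4.5 kcal/mol too high. For the balance of the whole step, the computation returns a reaction energy of -35.4 kcal/mol between the two end minima. The path began from one starting conformer. The potential was built to copy ωB97M-V/def2-TZVPD.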